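The reaction as drawn is `c1ccc([C:9]#[N+:5][S-:4])cc1.C/[CH:7]=[CH:8]\OC(F)(F)F>>C[C@@H:7]1[C:9](c2ccccc2)=[N:5][S:4][C@@H:8]1OC(F)(F)F`. A phenyl ring sits on C9, the carbon end of a chain of C9, N5 and S4, with a formal positive charge on N5 and a formal negative charge on S4. Across from it, the alkene carbons C7 and C8 each carry one hydrogen, with a methyl group on C7 and a trifluoromethoxy group on C8. As drawn, from left to right, this step is a 1,3-dipolar cycloaddition of a nitrile sulfide to an alkene. Partner A is `[S-:4][N+:5]#[C:9]c1ccccc1`, which bears S4, N5 and C9, and partner B is `C/[CH:7]=[CH:8]\OC(F)(F)F`, which bears C7 and C8. Two bonds form, C9-C7 and S4-C8. C9-N5 goes from triple to double as drawn, and C7-C8 drops to a single bond. The product is a five-membered ring of one sulfur, one nitrogen and three carbons. In it C9 keeps the phenyl ring, C7 the methyl group and C8 the trifluoromethoxy group.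

The forecaster pictured the alkene pushing into the electrophilic carbon C9. It reasoned that C9-C7 would be the further advanced bond, since a carbon-carbon bond would have a shorter equilibrium distance. The forecaster thought that S4-C8 would stay long at the saddle point, since sulfur would be large and polarizable. The forecaster judged that the barrier would rest on a reactive dipole with a small gap to the alkene, and it assumed that the trifluoromethoxy group would only mildly weaken the donor character of that alkene.

The path runs in one stage. The saddle point shows lengths of 2.23 Å for C9-C7 and 2.74 Å for S4-C8 at the transition state. Its vibrations include a single imaginary frequency of 383i cm-1. For the carbon-carbon distance, the blind forecast of 2.20 Å for C9-C7 at the transition state is 0.03 Å shorter than the calculated value and counts as a hit. The forecast of 2.60 Å for S4-C8 is 0.14 Å shorter than the calculated value and counts as a hit. The product end of the path has C9-C7 at 1.53 Å at the product end of the path and S4-C8 at 1.84 Å.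

How far have the bonds come? The charges are IAO charges and the bond orders are of Wiberg's kind, in the IAO basis, at B3LYP-D3(BJ)/def2-SVP. In these terms the saddle point carries a bond order of 0.30 for C9-C7 at the transition state and a bond order of 0.26 for S4-C8. The two multiple bonds of the drawing stand at a bond order of 2.11 for C9-N5 and a bond order of 1.56 for C7-C8. C9-C7 has made 31% of its change in bond order, and S4-C8 has made 26% of its change in bond order. The blind forecast that C9-C7 would be further along than S4-C8 at the transition state stays open: the calculation does not settle it. On average the two forming bonds stand at 28% of their change in bond order at the transition state, and this is an early transition state.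

What does it cost to bend each partner into shape? The setting, unless another is named: electronic energy, ωB97M-V/def2-TZVP//B3LYP-D3(BJ)/def2-SVP, the gas phase, with a barrier measured from the separated molecules. The electronic distortion energy of partner B at B3LYP-D3(BJ)/def2-SVP in the gas phase, 8.6 kcal/mol, is smaller than that of partner A, 16.5 kcal/mol. Against this cost stands an electronic interaction energy of -16.9 kcal/mol between the two distorted partners at the transition state at B3LYP-D3(BJ)/def2-SVP in the gas phase.

How high is the climb? The calculation arrives at a barrier that comes to 12.9 kcal/mol above the separated molecules, in electronic energy at ωB97M-V/def2-TZVP//B3LYP-D3(BJ)/def2-SVP in the gas phase. The blind forecast of 11.0 kcal/mol for the barrier in electronic energy above the separated molecules at ωB97M-V/def2-TZVP//B3LYP-D3(BJ)/def2-SVP in the gas phase lies 1.9 kcal/mol under the calculated value and counts as a hit. The step ends with a reaction energy that comes to -49.3 kcal/mol between the separate, relaxed molecules of the two sides, in electronic energy at ωB97M-V/def2-TZVP//B3LYP-D3(BJ)/def2-SVP in the gas phase.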